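What is the barrier of the step `N=[C:1]=[CH2:5].[H]/N=C(/N)[C:9](=O)[CH3:3]>>[H]/N=[C:1](/[CH2:5][C:9](=O)/C(N)=N\[H])[CH3:3]`, how far is it corrected, and what margin does that leave for a further step of its class? The ring of atoms in which the bonds change holds four atoms at the saddle point: C1, C5, C9 and C3, in that order round the ring. The steps classed with this one are steps that start from two molecules, taken from a public data set and computed anew; they share one pattern of bonds with it: two carbon-carbon bonds form, a carbon-carbon bond breaks and a carbon-carbon double bond becomes a single bond. Membership goes by the changing bonds and by which of them share an atom, not by what else the molecules bear; the largest member has 10 non-hydrogen atoms. One molecule is a ketenimine: C1 is the central carbon of two cumulated double bonds, one to the methylene carbon C5 and one to a nitrogen that carries a hydrogen. The other molecule is a ketone: its carbonyl carbon C9 carries the methyl carbon C3 on one side and an amidine carbon on the other, and that amidine carbon holds an amino group and an imine nitrogen. C5-C9 forms between the methylene end of the ketenimine and the carbonyl carbon of the ketone. C3-C9 breaks and C3-C1 forms. C5-C1 drops to a single bond. In the product, an open chain, C1 bears the methyl group, the methylene carbon and its imine nitrogen, and C9 stands as a ketone carbon between C5 and the amidine carbon. The two barriers are taken from the separated molecules; one level serves throughout, B3LYP-D3(BJ)/def2-SVP in the gas phase, for geometries and harmonic frequencies too; in this class two molecules meet at the saddle point. To the electronic barrier is added the change in zero-point energy, the energy that a molecule's vibrations keep even at absolute zero. This step has an electronic barrier of 55.1 kcal/mol; with zero-point energy it stands at 55.8 kcal/mol: a correction of +0.7 kcal/mol. Among 186 steps of this class the correction runs from +0.1 kcal/mol to +1.5 kcal/mol in four cases of five, with +0.9 kcal/mol as its median; the step told here lies inside that range. The rule to carry over: electronic barrier plus 0.9 kcal/mol gives the barrier with zero-point energy, within 0.8 kcal/mol for at least four in five counted steps. Here: 56.0 kcal/mol by the sum, 55.8 kcal/mol by the calculation: 0.2 kcal/mol apart, inside the margin.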